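What does the step `CCC(=O)/[C:5]([CH3:9])=[CH:7]/[CH:3]=[N:6]/C>>CCC(=O)[C:5](=[CH2:9])/[CH:7]=[CH:3]\[NH:6]C` do to its reacting atoms? H9-N6 has to be made and H9-C9 has to be broken. As drawn, from left to right, this step is a [1,5] sigmatropic shift of hydrogen from a methyl group, cis to the imine carbon and facing the lone pair of nitrogen, to the nitrogen of a 1-azadiene, giving a dienamine. The reactant, `CCC(=O)/[C:5]([CH3:9])=[CH:7]/[CH:3]=[N:6]/C`, is an open chain. C9 is its methyl carbon, carrying H9 and two further hydrogens, and it is attached to C5. C5 also bears the carbonyl carbon of an ethyl ketone and is double-bonded to C7. C7 and C3 each carry one hydrogen and are joined by a single bond. C3 is double-bonded to N6, and N6 bears a methyl group and no hydrogen. In the product, `[CH2:9]=[C:5](/[CH:7]=[CH:3]\[NH:6]C)C(=O)CC`, N6 holds the former H9, its methyl group and C3. C9-C5 rises to a double bond, and C9 is now a methylene end with two hydrogens. C7-C3 rises to a double bond, with C5 and N6 drawn cis across it. C5-C7 drops to a single bond. C3-N6 drops to a single bond. The geometries come from B3LYP-D3(BJ)/def2-SVP; the barriers, electronic energies in the gas phase, count from the reactant at its lowest located minimum. This step's barrier reads 26.9 kcal/mol at B3LYP-D3(BJ)/def2-SVP and 30.1 kcal/mol at B3LYP-D3(BJ)/def2-TZVP, a move by +3.2 kcal/mol. The class's own record, 193 steps computed alike: a median move of +1.8 kcal/mol, eight of ten from +1.5 kcal/mol to +2.7 kcal/mol: this step lies over the upper end of that span. With the median of the class added, the barrier at B3LYP-D3(BJ)/def2-SVP met the one at B3LYP-D3(BJ)/def2-TZVP within 0.9 kcal/mol in eight of ten or more of the counted steps; the same sum and allowance serve for a next step computed alike. With no median added, this step's two barriers, 26.9 kcal/mol and 30.1 kcal/mol, are 3.2 kcal/mol apart; the median puts the sum at 28.7 kcal/mol, a distance of 1.4 kcal/mol: outside the allowance. This step is itself among the 193 steps counted.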